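`Cl[C:8]#[N+:2][O-:5].C=CC(=O)OC[CH:9]=[CH2:6]`

Two bonds have to be made: C8-C9 forms and O5-C6 forms, and nothing as drawn is broken. The partners are `Cl[C:8]#[N+:2][O-:5]`, in which the chlorine sits on C8 and O5 carries the formal negative charge, and `C=CC(=O)OC[CH:9]=[CH2:6]`, which holds two alkene groups. The labels pick the allyl one, C9 and C6, and leave the acrylate alkene untouched. Alongside the new bonds, C8-N2 drops to a double bond and C9-C6 drops to a single bond. The product `C=CC(=O)OC[C@H]1CON=C1Cl` holds a ring of five atoms as drawn. At the saddle point the reacting atoms form a ring of five atoms as well.

What has to be known before any barrier is quoted? The convention, to begin with: the level is B3LYP-D3(BJ)/def2-SVP in the gas phase and the energies are given in electronic energy, unless something else is named; a barrier is counted from the separated molecules. The saddle point and the minima on both sides were optimised at that level alone; every other level is a single point on those structures.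

How high is the barrier there? The optimised structures yield a 4.2 kcal/mol barrier in electronic energy above the separated molecules at B3LYP-D3(BJ)/def2-SVP in the gas phase. What does the other basis set say for the same saddle point? Here the answer is a 2.1 kcal/mol barrier in electronic energy above the separated molecules at B3LYP-D3(BJ)/6-31G(d)//B3LYP-D3(BJ)/def2-SVP in the gas phase. What of the second family of levels? One single point returns an 8.6 kcal/mol barrier in electronic energy above the separated molecules at M06-2X/6-31G(d)//B3LYP-D3(BJ)/def2-SVP in the gas phase. Its companion returns a 13.4 kcal/mol barrier in electronic energy above the separated molecules at M06-2X/def2-TZVP//B3LYP-D3(BJ)/def2-SVP in the gas phase. The remaining level yields a 10.1 kcal/mol barrier in electronic energy above the separated molecules at ωB97M-V/def2-TZVP//B3LYP-D3(BJ)/def2-SVP in the gas phase.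

How much energy separates the two sides? The geometry's own level has a reaction energy of -54.3 kcal/mol in electronic energy between the separate, relaxed molecules of the two sides at B3LYP-D3(BJ)/def2-SVP in the gas phase. The next single point has a reaction energy of -60.2 kcal/mol in electronic energy between the separate, relaxed molecules of the two sides at B3LYP-D3(BJ)/6-31G(d)//B3LYP-D3(BJ)/def2-SVP in the gas phase. Then come a reaction energy of -65.7 kcal/mol in electronic energy between the separate, relaxed molecules of the two sides at M06-2X/6-31G(d)//B3LYP-D3(BJ)/def2-SVP in the gas phase and a reaction energy of -56.9 kcal/mol in electronic energy between the separate, relaxed molecules of the two sides at M06-2X/def2-TZVP//B3LYP-D3(BJ)/def2-SVP in the gas phase. The series closes with a reaction energy of -60.7 kcal/mol in electronic energy between the separate, relaxed molecules of the two sides at ωB97M-V/def2-TZVP//B3LYP-D3(BJ)/def2-SVP in the gas phase.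

How far does each barrier stand from that of the geometry's own level, and in which direction? Going from B3LYP-D3(BJ)/def2-SVP to B3LYP-D3(BJ)/6-31G(d)//B3LYP-D3(BJ)/def2-SVP, in electronic energy in the gas phase, lowers the barrier, counted from the separated molecules, by 2.1 kcal/mol. Going from B3LYP-D3(BJ)/def2-SVP to M06-2X/6-31G(d)//B3LYP-D3(BJ)/def2-SVP, in electronic energy in the gas phase, raises the barrier, counted from the separated molecules, by 4.3 kcal/mol. Going from B3LYP-D3(BJ)/def2-SVP to M06-2X/def2-TZVP//B3LYP-D3(BJ)/def2-SVP, in electronic energy in the gas phase, raises the barrier, counted from the separated molecules, by 9.2 kcal/mol. Going from B3LYP-D3(BJ)/def2-SVP to ωB97M-V/def2-TZVP//B3LYP-D3(BJ)/def2-SVP, in electronic energy in the gas phase, raises the barrier, counted from the separated molecules, by 5.9 kcal/mol.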